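`C[C:5](=O)[CH2:7][CH:8]=[C:2]=N`

The bonds of this step change in a ring of four reacting atoms at the saddle point, C2, C5, C7 and C8, and the reaction as drawn is `C[C:5](=O)[CH2:7][CH:8]=[C:2]=N>>[H]/N=[C:2](/[C:5](C)=O)[CH:8]=[CH2:7]`.

The bonds that change in this step: a carbon-carbon bond forms, a carbon-carbon bond breaks, a carbon-carbon single bond becomes a double bond and a carbon-carbon double bond becomes a single bond; the members of its class, steps that start from one molecule, drawn from two public data sets and recomputed here, share this pattern.

The sorting looks at the changing bonds and at which of them share an atom, at nothing beyond in the molecule; the members hold up to 10 non-hydrogen atoms.

What is the reactant? It is an open chain with a ketone at one end and a ketenimine at the other. The ketone carbon C5 bears a methyl group and the carbonyl oxygen, and it is joined to the methylene carbon C7. C7 is bonded to C8, which carries one hydrogen and a double bond to C2. C2 carries no hydrogen and has its second double bond to nitrogen, and that nitrogen bears one hydrogen.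

Which atoms meet? C5 and C2 are linked through C7 and C8 in the reactant, and they have no bond of their own.

Which bonds change? C5-C7 breaks and C5-C2 forms. The acetyl group, C5 with its methyl group and oxygen, is attached at C7 in the reactant and at C2 in the product. C8-C7 rises to a double bond, and C2-C8 drops to a single bond.

What is new in the product? It is an open-chain imine whose carbon C2 now bears the acetyl group and a vinyl group, and C7 is the methylene end of that vinyl group.

One level throughout, B3LYP-D3(BJ)/def2-SVP, gas phase, geometries and harmonic frequencies included; in this class one molecule passes through the saddle point; each barrier is taken from the minimum at the reactant end of the path.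

Vibrations keep half a quantum each even at absolute zero: the zero-point energy; its change on the way to the saddle point goes into the barrier.

For this step the calculation gives 68.4 kcal/mol in electronic energy and 66.9 kcal/mol with zero-point energy: its correction is -1.5 kcal/mol.

Four in five of 812 counted steps of the class show a correction from -3.5 kcal/mol to -1.4 kcal/mol, median -2.6 kcal/mol; this step's correction lies inside that range.

To estimate a further step of this class, take 2.6 kcal/mol off its electronic barrier and expect to be within 1.2 kcal/mol, as for at least four in five counted steps.

On this step the rule predicts 65.8 kcal/mol, the calculation finds 66.9 kcal/mol, 1.1 kcal/mol away, inside the margin.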